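`C[C:3](=[CH2:6])[N-:4][N+:2]#[C:9]c1cccnc1`

In the open-chain reactant, C3 carries a methyl group and is double-bonded to the methylene end C6. Its third neighbour is N4, which bears the formal negative charge. N4 is joined to N2, the formally positive centre, and N2 is triple-bonded to C9, which carries a pyridine ring. The step as drawn is `C[C:3](=[CH2:6])[N-:4][N+:2]#[C:9]c1cccnc1>>C[C:3]1=[N:4][N:2]=[C:9](c2cccnc2)[CH2:6]1`. The step drawn here, read from left to right, is a 1,5-electrocyclisation of an N-vinyl nitrile imine. The new bond is C9-C6, and it joins the two ends of the chain C6, C3, N4, N2, C9. The product `C[C:3]1=[N:4][N:2]=[C:9](c2cccnc2)[CH2:6]1` holds a five-membered ring. In the drawing, N4-C3 rises to a double bond, N2-C9 drops to a double bond and C3-C6 drops to a single bond.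

How high is the saddle point on the way to this ring? Does one number serve as the barrier, or does the answer depend on the kind of energy and on the point from which the count begins?

The setting, unless another is named: electronic energy, ωB97M-V/def2-TZVP//B3LYP-D3(BJ)/def2-SVP, the gas phase; a barrier is measured from the reactant at its lowest located minimum. The count opens with the bare electronic energy, where the step has a 13.1 kcal/mol barrier above the reactant at its lowest located minimum, in electronic energy at ωB97M-V/def2-TZVP//B3LYP-D3(BJ)/def2-SVP in the gas phase. The zero-point term comes next, and the step then shows a 12.4 kcal/mol barrier above the reactant at its lowest located minimum, in electronic energy with zero-point energy at ωB97M-V/def2-TZVP//B3LYP-D3(BJ)/def2-SVP in the gas phase. The enthalpy of activation is the enthalpy of the transition state minus that of the reactant, the heat taken up at constant pressure in reaching the saddle point. For this quantity the calculation finds an 11.8 kcal/mol barrier above the reactant at its lowest located minimum, in enthalpy at ωB97M-V/def2-TZVP//B3LYP-D3(BJ)/def2-SVP in the gas phase. Free energy is the following stage, and the step has a 13.9 kcal/mol barrier above the reactant at its lowest located minimum, in free energy (harmonic, 1 atm) at ωB97M-V/def2-TZVP//B3LYP-D3(BJ)/def2-SVP in the gas phase. The treatment of the low modes is a further choice. With that choice made, the step shows a 13.2 kcal/mol barrier above the reactant at its lowest located minimum, in free energy (low modes after Grimme, 1 atm) at ωB97M-V/def2-TZVP//B3LYP-D3(BJ)/def2-SVP in the gas phase. The standard state comes last, and a change of reference gives a 13.9 kcal/mol barrier above the reactant at its lowest located minimum, in free energy (harmonic, 1 M) at ωB97M-V/def2-TZVP//B3LYP-D3(BJ)/def2-SVP in the gas phase alongside a 13.2 kcal/mol barrier above the reactant at its lowest located minimum, in free energy (low modes after Grimme, 1 M) at ωB97M-V/def2-TZVP//B3LYP-D3(BJ)/def2-SVP in the gas phase.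

From where is the barrier counted? The step begins from one molecule, and the minimum at the reactant end of the path is a starting point of its own. Counted from there, the step has a 13.1 kcal/mol barrier above the minimum at the reactant end of the path, in electronic energy at ωB97M-V/def2-TZVP//B3LYP-D3(BJ)/def2-SVP in the gas phase.

Where does the step lead? It ends at the minimum of the ring. The step has a -51.9 kcal/mol reaction energy between the minima at the two ends of the path, in electronic energy at ωB97M-V/def2-TZVP//B3LYP-D3(BJ)/def2-SVP in the gas phase. The step also has a -40.0 kcal/mol reaction energy between the minima at the two ends of the path, in electronic energy at B3LYP-D3(BJ)/def2-SVP in the gas phase.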